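`[H]/[N:1]=[C:3]([O:9]C)/[CH:6]=[C:7](/C)N`

Start with the bonds, as always. C7-O9 forms and C3-O9 breaks. Look at the whole change: `[H]/[N:1]=[C:3]([O:9]C)/[CH:6]=[C:7](/C)N>>C[O:9][C:7](C)(N)[CH:6]=[C:3]=[NH:1]`. In the reactant `[H]/[N:1]=[C:3]([O:9]C)/[CH:6]=[C:7](/C)N` the methoxy oxygen O9 is attached to C3, the carbon that also carries the imine nitrogen N1. In the product `C[O:9][C:7](C)(N)[CH:6]=[C:3]=[NH:1]` that same oxygen is attached to C7, the carbon that holds the methyl and the amino group. So the methoxy group moves along the carbon chain, from one end of C3, C6, C7 to the other.

What happens to the chain meanwhile? C7-C6 drops to a single bond, and C3-C6 rises to a double bond. In the product C3 is drawn with two double bonds, one to C6 and one to N1.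

Which atoms take part at the saddle point? O9, C3, C6 and C7, and there the reacting atoms form a ring of four.

The saddle point and the minima on both sides of it were optimised at B3LYP-D3(BJ)/def2-SVP in the gas phase. Every other level you will hear of is a single point on those structures. Now the questions for you. How high is the barrier for this shift of the methoxy group? How much does the number move when the level changes while the structures stay as they are?

A convention comes before any energy: what follows is electronic energy at B3LYP-D3(BJ)/def2-SVP in the gas phase wherever nothing else is named, with each barrier counted from the minimum at the reactant end of the path.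

You hear the shifts before the barriers. Take away the dispersion correction and you learn what that term does: at B3LYP-D3(BJ)/def2-SVP, in electronic energy, the D3(BJ) dispersion term lowers the barrier, counted from the minimum at the reactant end of the path, by 1.4 kcal/mol. And the change to the other named level? The calculation finds that going from B3LYP-D3(BJ)/def2-SVP to M06-2X/def2-TZVP//B3LYP-D3(BJ)/def2-SVP, in electronic energy in the gas phase, raises the barrier, counted from the minimum at the reactant end of the path, by 4.1 kcal/mol.

Now the barriers themselves, level by level. The calculation gives them as follows: keeping the structures of the saddle point and of the minima on both sides as B3LYP-D3(BJ)/def2-SVP gave them, the barrier in electronic energy above the minimum at the reactant end of the path in the gas phase is 58.4 kcal/mol at B3LYP-D3(BJ)/def2-SVP, 59.8 kcal/mol at B3LYP/def2-SVP and 62.6 kcal/mol at M06-2X/def2-TZVP.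

What about the two ends of the path? At the geometry's own level the calculation gives a reaction energy in electronic energy between the minima at the two ends of the path at B3LYP-D3(BJ)/def2-SVP in the gas phase that comes to 27.0 kcal/mol. With the dispersion term left out, the calculation gives a reaction energy in electronic energy between the minima at the two ends of the path at B3LYP/def2-SVP//B3LYP-D3(BJ)/def2-SVP in the gas phase that comes to 28.0 kcal/mol. For the remaining level the calculation gives a reaction energy in electronic energy between the minima at the two ends of the path at M06-2X/def2-TZVP//B3LYP-D3(BJ)/def2-SVP in the gas phase that comes to 23.3 kcal/mol.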